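`COC(=O)[CH:8]=[N+:5]=[N-:2].CO[C:4]#[CH:6]>>COC(=O)[C@H:8]1[N:5]=[N:2][C:4](OC)=[CH:6]1`

`COC(=O)[CH:8]=[N+:5]=[N-:2].CCO[C:4]#[CH:6]>>CCO[C:4]1=[CH:6][C@@H:8](C(=O)OC)[N:5]=[N:2]1`

As drawn, from left to right, either reaction is a 1,3-dipolar cycloaddition of a diazo compound to an alkyne.

The single change between the two structures is the group on C4: the methoxy member carries a methoxy group there, the ethoxy member an ethoxy group. The diazo partner in both is methyl diazoacetate, in which C8 bears a hydrogen and a methyl ester group and is double-bonded to N5, and N5 is double-bonded to the terminal N2; N5 has a formal positive charge and N2 a formal negative one. The alkyne partner is methoxyacetylene in the methoxy member and ethoxyacetylene in the ethoxy member; C6 is its terminal carbon, with a hydrogen, and C4 is joined to C6 by a triple bond. In both members two bonds form, C8-C6 and N2-C4, and none breaks as drawn. C8-N5 drops to a single bond, and C6-C4 goes from a triple to a double bond. The changed group is bonded through its oxygen to C4, an atom that forms one of the new bonds; the methyl and ethyl ends lie beyond that oxygen. Each product is a neutral ring of five atoms, C8, N5, N2, C4 and C6, with double bonds between N5 and N2 and between C4 and C6. In it, C8 keeps its hydrogen and ester group, and C4 bears the group of its member.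

A gap is called only where it is larger than 1.0 kcal/mol; the barriers are told in electronic energy, in the gas phase; no structure is optimised anew for either level: the geometries are those of B3LYP-D3(BJ)/def2-SVP; either member's barrier starts from the separated molecules.

The methoxy member's barrier stands at 21.2 kcal/mol and the ethoxy member's at 22.4 kcal/mol at B3LYP/def2-SVP: the two lie 1.2 kcal/mol apart, and the methoxy member has the lower barrier.

At B3LYP-D3(BJ)/def2-SVP, the methoxy member has a barrier of 15.7 kcal/mol and the ethoxy member one of 15.4 kcal/mol; the gap, 0.3 kcal/mol, is too close to call.

Going from B3LYP/def2-SVP to B3LYP-D3(BJ)/def2-SVP, the barrier of the methoxy member moves by -5.5 kcal/mol, that of the ethoxy member by -7.0 kcal/mol; the gap, the ethoxy member's barrier less the methoxy member's, goes from +1.2 kcal/mol to -0.3 kcal/mol: a move of 1.5 kcal/mol.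

With 327 pairs of 313 reactions of this class counted, the sizes of the moves have these medians: 6.9 kcal/mol for a barrier, 0.7 kcal/mol for a gap; for eight of ten gaps the move is 1.8 kcal/mol or less; the order that is called at B3LYP/def2-SVP, in 238 pairs, stands at B3LYP-D3(BJ)/def2-SVP in 184, is turned round in 11 and is too close to call in 43; the count holds this pair too.

When a further pair of the class is taken up, the gap at B3LYP/def2-SVP stands for the gap at B3LYP-D3(BJ)/def2-SVP, give or take 1.8 kcal/mol in eight cases of ten; a barrier by itself moves by 6.9 kcal/mol in the median, at least twice as far as a gap (0.7 kcal/mol); the 1.8 kcal/mol comes from the spread of the gaps' moves and holds nothing of the error of either level.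

Worked on this pair: a move of 1.5 kcal/mol, within the 1.8 kcal/mol that eight of ten keep; and the order that is called at B3LYP/def2-SVP cannot be called at B3LYP-D3(BJ)/def2-SVP.

How often such an estimate holds was counted on some computed cases of the class; for further cases it may hold less often.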